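The propyl member: `CCC/C(C)=[C:8]1/[CH2:3][C:9](=O)[O:2]1>>CCCC(C)=[C:8]=[CH2:3].O=[C:9]=[O:2]`. The 2-pyridyl member: `C/C(c1ccccn1)=[C:8]1\[CH2:3][C:9](=O)[O:2]1>>CC(c1ccccn1)=[C:8]=[CH2:3].O=[C:9]=[O:2]`. The pair shown is made of two reactions of a single class: each time, from left to right as drawn, a loss of carbon dioxide from a 4-alkylidene beta-lactone to an allene.

A single group separates the two reactions: the propyl member carries a propyl chain in the place where the 2-pyridyl member carries a 2-pyridyl ring, joined through the carbon beside its nitrogen. The left-hand side of each member is one molecule, a four-membered lactone ring with an exocyclic carbon-carbon double bond. The ring is made up of O2, C8, C3 and C9: C9 is the carbonyl carbon, C3 a methylene carbon, and C8 the ring carbon that bears the exocyclic double bond. The right-hand side is two molecules, an allene and carbon dioxide. The bonds C3-C9 and O2-C8 are gone. C3-C8 rises to a double bond, and C9-O2 rises to a double bond. C9 and its two oxygens make up the carbon dioxide; C3 is the methylene end of the allene and C8 its central carbon. The changed group sits on the carbon double-bonded to C8, which also carries a methyl group, in the lactone and in the allene alike. One carbon stands between the group and C8, an atom whose bonds change.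

A difference of 1.0 kcal/mol or less is too close to call; above that, the lower reaction energy is the more negative or less positive one; the structures of reactants and products were optimised once, at B3LYP-D3(BJ)/def2-SVP, and both levels use them; the four reaction energies are electronic energies, computed for the gas phase; for both members the reaction energy is taken between the separate, relaxed molecules of the two sides, right-hand side less left-hand side. For the reaction energy at B3LYP-D3(BJ)/def2-SVP the calculation returns 1.9 kcal/mol for the propyl member and 1.3 kcal/mol for the 2-pyridyl member: too close to call, the difference being 0.6 kcal/mol. The propyl member's reaction energy at ωB97M-V/def2-TZVP amounts to 2.0 kcal/mol, the 2-pyridyl member's to 0.8 kcal/mol; the 2-pyridyl member's reaction energy is the lower of the two, by 1.2 kcal/mol. The difference, the 2-pyridyl member's reaction energy less the propyl member's, is what a formal exchange would cost or give: the 2-pyridyl member's reaction forwards together with the propyl member's backwards. The step from B3LYP-D3(BJ)/def2-SVP to ωB97M-V/def2-TZVP changes the reaction energy of the propyl member by +0.1 kcal/mol and that of the 2-pyridyl member by -0.5 kcal/mol; that takes the difference from -0.6 kcal/mol to -1.2 kcal/mol: a change of 0.6 kcal/mol. In this class, where 48 pairs of 48 reactions are counted, by size, reaction energies shift by 0.3 kcal/mol in the median and differences change by 0.4 kcal/mol; eight in ten differences change by no more than 1.0 kcal/mol; of 25 pairs with a lower member at B3LYP-D3(BJ)/def2-SVP, that member is still the lower at ωB97M-V/def2-TZVP in 21, the other one in none, and the call is too close in 4; the pairs counted for the class include this pair. For a pair of the class that was not counted, the difference at B3LYP-D3(BJ)/def2-SVP serves as the estimate at ωB97M-V/def2-TZVP, to within 1.0 kcal/mol eight times out of ten; of the 25 ranked pairs the ranking survives in 21; here the difference is no steadier than a single reaction energy, whose median shift is 0.3 kcal/mol against 0.4 kcal/mol; the 1.0 kcal/mol reflects how the differences scatter, not how accurate either level is. In this pair the difference changes by 0.6 kcal/mol, within the rule's 1.0 kcal/mol; no ranking can be given at B3LYP-D3(BJ)/def2-SVP; at ωB97M-V/def2-TZVP the 2-pyridyl member is the lower.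

How often such an estimate holds was counted on some computed cases of the class; for further cases it may hold less often.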